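`C/C=[C:2](O)\[C:8](=[CH:3]\N)[NH2:4]`

Hydroxyl group on C2, amino group through N4 on C8, a second amino group on C3: that is what sits at the reacting atoms of `C/C=[C:2](O)\[C:8](=[CH:3]\N)[NH2:4]>>C/C=[C:2](/O)[CH:3](N)[C-:8]=[NH2+:4]`. The steps of its class are taken from two public data sets and computed anew: those in which the same pattern of bonds between the same elements forms, breaks and changes in order.

Reading the reactant along the chain: five carbons, open, neutral, no formal charges, two double bonds. A methyl carbon comes at one end, then a carbon with one hydrogen, double-bonded to C2. C2 holds the hydroxyl group and a single bond to C8. C8 has no hydrogen: it holds N4, which has two hydrogens, and a double bond to C3. C3 is the other chain end, with one hydrogen and the second amino group. So this is a diene with an oxygen on one inner carbon and a nitrogen on the other.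

Four bonds change, all among the labelled atoms. C2-C3 forms. C2-C8 breaks. So C2 trades C8 for C3 as its neighbour, and takes its hydroxyl group and its double bond along. C8-C3 drops to a single bond. C8-N4 rises to a double bond. No hydrogen changes its atom: C3 keeps its one, N4 keeps its two.

New in the product: C3 carries four single bonds, to its hydrogen, its amino group, C2 and C8. C8 is now the chain end, with two neighbours, C3 and N4, and a formal negative charge. N4 bears a formal positive charge, so the molecule stays neutral overall. At the saddle point C2, C3 and C8 form a three-membered ring, and C8-N4 lies outside it.

Electronic energies in the gas phase, barriers from the minimum at the reactant end of the path; both levels on geometries from B3LYP-D3(BJ)/def2-SVP. At M06-2X/def2-TZVP this step's barrier is 56.7 kcal/mol, at ωB97M-V/def2-TZVP 56.6 kcal/mol: a move by -0.1 kcal/mol. The 116 steps of its class computed alike show -0.3 kcal/mol in the median for that change, eight of ten between -1.1 kcal/mol and +0.6 kcal/mol: this step lies inside that span. The class's median move, -0.3 kcal/mol, is small: what counts on a next step of this class computed alike is the allowance: the barrier at M06-2X/def2-TZVP with the median added came within 0.9 kcal/mol of the barrier at ωB97M-V/def2-TZVP in eight of ten or more of these steps. This step's own sum, 56.4 kcal/mol, misses its barrier at ωB97M-V/def2-TZVP by 0.2 kcal/mol: within the allowance; taken as it is, the barrier at M06-2X/def2-TZVP misses that at ωB97M-V/def2-TZVP by 0.1 kcal/mol; this step is itself among the 116 steps counted.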